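The bonds to be made in `CO/[CH:5]=[CH:4]/[CH:3]=[CH:2]/CCC/[CH:1]=[CH:6]/C(F)(F)F>>CO[C@@H:5]1[CH:4]=[CH:3][C@@H:2]2CCC[C@H:1]2[C@@H:6]1C(F)(F)F` are C5-C6 and C2-C1, and nothing has to break outright: C5-C4, C3-C2 and C6-C1 each drops to a single bond, and C4-C3 rises to a double bond. Reading the reactant along its chain gives each atom its role. A methoxy group stands on C5, and C5 is double-bonded to C4. C4 is joined by a single bond to C3, and C3 is double-bonded to C2. These four carbons make up a diene, with C5 and C2 as its termini and C4 and C3 as its inner atoms. C2 carries a tether of three methylene groups, and the other end of that tether is attached to C1. C1 is double-bonded to C6, and C6 bears the trifluoromethyl group. Diene and alkene thus belong to one molecule, so the reaction is an intramolecular Diels-Alder cycloaddition. The new bond C2-C1 closes a five-membered ring made of C2, C1 and the three methylene carbons. With C5-C6 as well, a six-membered ring of C5, C4, C3, C2, C1 and C6 is closed. The two rings of the product share the bond C2-C1, and the methoxy and trifluoromethyl groups stand on the neighbouring ring atoms C5 and C6. The one double bond left in the product is C4-C3. C5, C2, C1 and C6 are stereocentres as drawn. Reactant and product are isomers, and neither bears a formal charge. The saddle point that connects them has the trans shape.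

Each number in a solvent rests on single points at the gas-phase geometries, in electronic energy at B3LYP-D3(BJ)/def2-SVP, and is set against the gas phase; the barrier is counted from the minimum at the reactant end of the path; up to 0.5 kcal/mol counts as about the same. The calculation gives a barrier of 19.7 kcal/mol in the gas phase. In acetonitrile the conductor-like model leaves the barrier unchanged to the tenth of a kcal/mol and SMD leaves it unchanged to the tenth of a kcal/mol: both count as about the same as in the gas phase. In toluene the conductor-like model leaves the barrier unchanged to the tenth of a kcal/mol and SMD leaves it unchanged to the tenth of a kcal/mol: both count as about the same as in the gas phase. Between the two solvents in the conductor-like model the barrier differs by 0.0 kcal/mol, which counts as about the same. Charges are IAO charges. The labelled atoms are the six carbons of the diene and the alkene as drawn, C5, C4, C3 and C2 in the diene and C1 and C6 in the alkene, and at them C5-C6 and C2-C1 form, C5-C4, C3-C2 and C6-C1 drop to single bonds, and C4-C3 rises to a double bond. Signs aside, the labelled atoms bear about as much charge at the transition state as at the reactant end of the path. Take 100 steps computed alike whose labelled atoms bear about as much charge, signs aside, at the transition state: acetonitrile in the conductor-like model lowers the barrier in 51 of them, leaves it about the same in 33 and raises it in 16; this step is among the 33 with about the same barrier; in SMD acetonitrile leaves this step's barrier about the same.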